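`C/[C:8](C1OCCO1)=[S+:1]\[O-:2].FC(F)(F)[C:9]#[CH:4]>>C[C@@:8]1(C2OCCO2)[S:1][O:2][CH:4]=[C:9]1C(F)(F)F`

`C/[C:8](C1OCCO1)=[S+:1]\[O-:2].N#CC[C:9]#[CH:4]>>C[C@:8]1(C2OCCO2)[S:1][O:2][CH:4]=[C:9]1CC#N`

The two reactions drawn here belong to one class: read from left to right, each is a 1,3-dipolar cycloaddition of a sulfine (a thiocarbonyl oxide) to an alkyne.

The trifluoromethyl member and the cyanomethyl member start from one and the same sulfine, `C/[C:8](=[S+:1]\[O-:2])C1OCCO1`. Its carbon C8 carries a methyl group and a dioxolane ring, attached through the ring carbon that stands between the two ring oxygens. C8 is double-bonded to S1, and S1 is bonded to O2; the drawing puts a formal plus charge on S1 and a formal minus charge on O2. The partner in each member is a terminal alkyne, with a triple bond between C9 and C4 and a hydrogen on C4.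

In both reactions two bonds form, C8-C9 and O2-C4, and the drawing shows no bond breaking. C8-S1 drops to a single bond, and C9-C4 drops from a triple bond to a double bond. The formal charges are gone from the drawn products.

The one change from member to member is the group on C9, an atom that gains a bond. In the trifluoromethyl member, that group is a carbon with three fluorines, bonded straight to C9. In the cyanomethyl member, it is a methylene carbon bonded to C9, and this methylene carries the cyano group.

Each product is a five-membered ring of C8, S1, O2, C4 and C9. C4 still has its hydrogen, and C8 is now a stereocentre bearing the methyl group and the dioxolane ring.

Either member's barrier starts from the separated molecules; both media use one set of geometries, optimised in the gas phase; two barriers that lie 1.0 kcal/mol or less apart count as too close to call; the barriers are given in electronic energy, all of them at B3LYP-D3(BJ)/def2-SVP.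

The trifluoromethyl member comes to a barrier of 8.7 kcal/mol in the gas phase, the cyanomethyl member to one of 13.1 kcal/mol: the trifluoromethyl member has the lower barrier, by 4.4 kcal/mol.

The barriers in a conductor-like polarizable continuum model of toluene are 10.6 kcal/mol for the trifluoromethyl member and 15.7 kcal/mol for the cyanomethyl member: the trifluoromethyl member has the lower barrier, by 5.1 kcal/mol.

Set against the gas phase, the conductor-like model of toluene moves the trifluoromethyl member's barrier by +1.9 kcal/mol and the cyanomethyl member's by +2.6 kcal/mol: the gap (the cyanomethyl member's barrier less the trifluoromethyl member's) goes from +4.4 kcal/mol to +5.1 kcal/mol and so moves by 0.7 kcal/mol.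

Across 562 counted pairs of 457 reactions in this class, a single barrier moves by a median of 1.6 kcal/mol, the gap of a pair by a median of 0.2 kcal/mol, signs left aside; eight of ten gaps stay within 0.5 kcal/mol; where the gap is called in the gas phase, in 276 pairs, the order holds in the conductor-like model of toluene in 243, turns in none and is too close to call in 33; the count takes in this pair too.

When a further pair of the class is taken up, the estimate of the gap in the conductor-like model of toluene is the gap in the gas phase, to within 0.5 kcal/mol in eight cases of ten; the barriers themselves move at least twice as far: 1.6 kcal/mol in the median against 0.2 kcal/mol; these numbers leave aside how near the continuum model comes to the truth.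

With 0.7 kcal/mol, the move of this pair's gap lies beyond the allowance of 0.5 kcal/mol; the pair's order holds: the trifluoromethyl member has the lower barrier in the gas phase and in the conductor-like model of toluene.

How often such an estimate holds was counted on some computed cases of the class; for further cases it may hold less often.

Oxidised sulfur needs a larger basis than def2-SVP. With the geometries unchanged, a better level, ωB97M-V/def2-TZVP, gives gas-phase barriers of 19.8 kcal/mol for the trifluoromethyl member and 24.4 kcal/mol for the cyanomethyl member.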